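`C[C:6]#[N+:9][C-:2](c1cccc(F)c1)[CH:1]=[CH2:4]`

How far does the barrier of this step shift between two kinds of calculation, and what do I allow for on a next step of its class?

Let us begin with what sits at the reacting atoms as drawn. C2 carries a phenyl ring with a fluorine meta to the point of attachment, and it also carries a vinyl group made up of C1 and C4, with C4 as the methylene end. C6 carries a methyl group. Here is the whole step with its labels: `C[C:6]#[N+:9][C-:2](c1cccc(F)c1)[CH:1]=[CH2:4]>>C[C:6]1=[N:9][C:2](c2cccc(F)c2)=[CH:1][CH2:4]1`. The step drawn here, read from left to right, is a 1,5-electrocyclisation of a C-vinyl nitrile ylide.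

The reactant is an open molecule with five reacting atoms in a row: C6, N9, C2, C1 and C4. C6 and N9 share a triple bond, N9 bears a formal positive charge, and its neighbour C2 bears a formal negative charge. C2 has no hydrogen, C1 has one and C4 has two. C6 and C4 stand at the two ends of the row, and the bond between them is the one bond that the drawing adds: C6-C4 forms. C1-C4 drops to a single bond, and C2-C1 rises to a double bond. C6-N9 is drawn triple in the reactant and double in the product, while C2-N9 is drawn single on both sides.

The product, `C[C:6]1=[N:9][C:2](c2cccc(F)c2)=[CH:1][CH2:4]1`, is a five-membered ring of four carbons and one nitrogen, and it has no formal charges. C6 now bears the methyl group, the ring methylene C4 and a double bond to N9, and C2 bears the aryl group and a double bond to C1.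

Geometries from B3LYP-D3(BJ)/def2-SVP; on them electronic energies in the gas phase, barriers from the reactant at its lowest located minimum. At B3LYP/def2-SVP this step's barrier is 12.3 kcal/mol, at B3LYP-D3(BJ)/def2-SVP 11.5 kcal/mol: a move by -0.8 kcal/mol. Of its class 65 steps are computed alike: for them that move has a median of -0.8 kcal/mol, and eight of ten lie between -1.4 kcal/mol and -0.2 kcal/mol: this step lies inside that span. A next step of this class computed alike: its barrier at B3LYP/def2-SVP plus the class's median, give or take 0.6 kcal/mol, is what to expect at B3LYP-D3(BJ)/def2-SVP: it held in eight of ten or more of these steps. On this step itself 12.3 kcal/mol with the median added gives 11.5 kcal/mol, 0.0 kcal/mol from the 11.5 kcal/mol at B3LYP-D3(BJ)/def2-SVP: within that allowance; with nothing added the two barriers lie 0.8 kcal/mol apart; this step is itself among the 65 steps counted.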